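Picture the forecaster's first thought on seeing the structures: which atom should attack which? Look at the drawing with it: `Clc1cc[n:2]cc1.C[CH:3](C)[Br:9]>>C[CH:3](C)[n+:2]1ccc(Cl)cc1.[Br-:9]`. As drawn, from left to right, this step is a Menshutkin-type alkylation of an azine or azole at nitrogen by an alkyl halide. Partner A is `Clc1cc[n:2]cc1`, which bears N2, and partner B is `C[CH:3](C)[Br:9]`, which bears C3 and Br9. Now read the drawing with me. N2 is the ring nitrogen of partner A, and a chlorine stands on the ring carbon opposite it. C3 in partner B carries two methyl groups and Br9. N2-C3 forms, and C3-Br9 breaks.

What did the forecaster make of this? It reasoned that N2 would come in at C3 from the side opposite Br9. It thought the two methyl groups on C3 would get in the way of that approach and raise the barrier. The forecaster argued that the chlorine would weaken the nitrogen lone pair and make the approach of N2 less favorable. Bromide should be a good leaving group, and that should keep the barrier from climbing further. The forecaster reasoned its way to a single figure for the barrier from these arguments. And the geometry? The forecaster reasoned that a secondary carbon and a weakened nucleophile would force N2 to come fairly close before Br9 departs. It guessed one length for each of the two bonds. Bond making and bond breaking should stay roughly balanced, and the forecaster concluded that the transition state would be central.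

Now you can turn to the calculation. Unless something else is named, barriers are counted from the separated molecules and given in electronic energy, in a conductor-like polarizable continuum model of acetonitrile, at B3LYP-D3(BJ)/def2-TZVP//B3LYP-D3(BJ)/ma-def2-SVP (with p functions on hydrogen); the geometries were optimised in that medium too. Where do the two partners stand before they meet? Look at their frontier orbitals. The gap from the HOMO of partner B to the LUMO of partner A at B3LYP-D3(BJ)/ma-def2-SVP (with p functions on hydrogen), 6.3 eV, is smaller than the gap from the HOMO of partner A to the LUMO of partner B at B3LYP-D3(BJ)/ma-def2-SVP (with p functions on hydrogen), 7.0 eV. Next comes the price of getting into shape for the reaction. Which partner pays it? The electronic distortion energy of partner A at B3LYP-D3(BJ)/ma-def2-SVP (with p functions on hydrogen) in a conductor-like polarizable continuum model of acetonitrile, 0.1 kcal/mol, is smaller than that of partner B, 19.4 kcal/mol. How does that bill close? The 0.1 kcal/mol of electronic energy to distort partner A, the 19.4 kcal/mol of electronic energy to distort partner B and the electronic interaction energy of -7.5 kcal/mol between them add up to the barrier of 12.0 kcal/mol in electronic energy above the separated molecules at B3LYP-D3(BJ)/ma-def2-SVP (with p functions on hydrogen) in a conductor-like polarizable continuum model of acetonitrile. For the step itself, the climb comes out as a 13.4 kcal/mol barrier above the separated molecules, in electronic energy at B3LYP-D3(BJ)/def2-TZVP//B3LYP-D3(BJ)/ma-def2-SVP (with p functions on hydrogen) in a conductor-like polarizable continuum model of acetonitrile. The blind forecast of 25.0 kcal/mol for the barrier in electronic energy above the separated molecules at B3LYP-D3(BJ)/def2-TZVP//B3LYP-D3(BJ)/ma-def2-SVP (with p functions on hydrogen) in a conductor-like polarizable continuum model of acetonitrile was 11.6 kcal/mol too high. And between the two sides of the drawing lies a reaction energy of -16.5 kcal/mol between the separate, relaxed molecules of the two sides, in electronic energy at B3LYP-D3(BJ)/def2-TZVP//B3LYP-D3(BJ)/ma-def2-SVP (with p functions on hydrogen) in a conductor-like polarizable continuum model of acetonitrile.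

Take the bonds one at a time, and start with the one that breaks. You begin from a C3-Br9 distance of 2.03 Å at the reactant end of the path, and the optimised structure has a C3-Br9 distance of 2.65 Å at the transition state. The forecast of 2.45 Å for C3-Br9 was 0.20 Å too short. Turn to the bond that forms. Computed values here are an N2-C3 distance of 1.51 Å at the product end of the path and an N2-C3 distance of 2.37 Å at the transition state. The forecast of 2.15 Å for N2-C3 was 0.22 Å too short.

Lengths leave a question open: how far has each bond come? Bond orders are Wiberg bond orders in the IAO basis and charges are IAO charges, at B3LYP-D3(BJ)/ma-def2-SVP (with p functions on hydrogen). Follow the charge for a moment. Br9 ends as bromide in the drawing. The calculation shows Br9 with a charge of -0.20 e at the reactant end of the path and Br9 with a charge of -0.70 e at the transition state. For the two partners as wholes, partner A has given up 0.17 e of charge at the transition state, and partner B has taken up 0.17 e of charge at the transition state. Now the bonds themselves. The optimised structure carries an N2-C3 bond order of 0.21 at the transition state and a C3-Br9 bond order of 0.38. N2-C3 stands at 22% of its change in bond order, and C3-Br9 stands at 59% of its change in bond order. So bond breaking has run further ahead of bond making than the forecaster's guess of a rough balance suggested. On average the two forming and breaking bonds stand at 40% of their change in bond order. The blind forecast that the transition state would be central holds: this is a central transition state.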